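On seeing `O=c1o[cH:2][cH:1][cH:8][cH:3]1.CS[CH:9]=[CH2:4]>>CS[C@H:9]1[C@@H:3]2C(=O)O[C@@H:2]([CH:1]=[CH:8]2)[CH2:4]1`, the forecaster thought first that the four ring carbons C2, C1, C8 and C3 would act as the diene and that C9 and C4 would act as the dienophile. As drawn, from left to right, this step is a Diels-Alder reaction of a 2-pyrone with an alkene. Partner A is `O=c1[cH:3][cH:8][cH:1][cH:2]o1`, which bears C1, C2, C3 and C8, and partner B is `[CH2:4]=[CH:9]SC`, which bears C4 and C9.

What do the drawn structures settle? Two bonds form, C3-C9 and C2-C4. C2 is joined to the ring oxygen, C3 is joined to the carbonyl carbon, C9 carries the methylthio group and C4 is the methylene end. C8-C1 rises to a double bond, while C1-C2, C3-C8 and C9-C4 drop to single bonds, and the lactone stays in the product.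

How uneven should the two new bonds be? The forecaster reasoned that the methylthio group on C9 would push electron density through the sulfur lone pair onto C4. It reasoned that the ring oxygen and the carbonyl together would leave C2 as the most electron-poor end of the diene. The forecaster concluded that the bond from C4 to C2 should be the shorter of the two at the transition state, and that C3-C9 should stay stretched.

How high should the barrier be? The forecaster reasoned that the ring would pay a price for losing its delocalisation. It assumed that the alkene should be only mildly activated. The forecaster expected a cost above that of a strongly matched pair and below that of an unactivated one.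

Where should the saddle point stand on the path? The forecaster pictured one bond partly made and the other still long, which should place the transition state midway along the path.

Now to the calculation, and to the lengths of the two forming bonds. The optimised structure has C2-C4 measuring 1.89 Å at the transition state. The forecast of 2.15 Å for C2-C4 came out 0.26 Å too long. The other forming bond shows C3-C9 measuring 2.74 Å. The forecast of 2.55 Å for C3-C9 came out 0.19 Å too short. At the close of the path the structure has C3-C9 measuring 1.57 Å at the product end of the path and C2-C4 measuring 1.54 Å.

Where, then, does the saddle point stand? The charges are IAO charges and the bond orders are of Wiberg's kind, in the IAO basis, at B3LYP-D3(BJ)/def2-SVP. The forming bonds show a C2-C4 bond order of 0.55 at the transition state and a C3-C9 bond order of 0.20. The ring of partner A carries a C8-C1 bond order of 1.48, a C3-C8 bond order of 1.42 and a C1-C2 bond order of 1.26. The alkene of partner B stands at a C9-C4 bond order of 1.39. C2-C4 stands at 56% of its change in bond order, and C3-C9 stands at 21% of its change in bond order. The two forming bonds have made 39% of their change in bond order on average. The blind forecast that the transition state would be central does not hold: this is an early transition state.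

What passes between the two partners? Partner A has taken up 0.18 e of charge at the transition state, and partner B has given up 0.18 e of charge at the transition state. In the orbitals of the separate molecules, the gap from the HOMO of partner A to the LUMO of partner B at B3LYP-D3(BJ)/def2-SVP, 6.8 eV, is larger than the gap from the HOMO of partner B to the LUMO of partner A at B3LYP-D3(BJ)/def2-SVP, 3.9 eV.

The energies come next, and unless something else is named, an energy here is an electronic energy at M06-2X/def2-TZVP on geometries from B3LYP-D3(BJ)/def2-SVP in the gas phase and a barrier is counted from the complex of the two partners. What does each partner pay to take up its shape at the saddle point? The electronic distortion energy of partner A at B3LYP-D3(BJ)/def2-SVP in the gas phase, 21.8 kcal/mol, is larger than that of partner B, 10.7 kcal/mol. The two distorted partners then meet with an electronic interaction energy of -19.7 kcal/mol between the two distorted partners at the transition state at B3LYP-D3(BJ)/def2-SVP in the gas phase. The step as a whole comes to a -21.5 kcal/mol reaction energy at M06-2X/def2-TZVP//B3LYP-D3(BJ)/def2-SVP in the gas phase, in electronic energy, between the minima at the two ends of the path.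

How high is the barrier itself? One set of structures, the saddle point and the minima on both sides as optimised at B3LYP-D3(BJ)/def2-SVP, gives a barrier in electronic energy above the complex of the two partners in the gas phase of 20.1 kcal/mol at B3LYP-D3(BJ)/def2-SVP, 21.7 kcal/mol at B3LYP-D3(BJ)/def2-TZVP, 23.6 kcal/mol at ωB97M-V/def2-TZVP, 24.5 kcal/mol at ωB97X-D/def2-TZVP and 23.0 kcal/mol at M06-2X/def2-TZVP. The blind forecast of 22.0 kcal/mol for the barrier in electronic energy above the complex of the two partners at M06-2X/def2-TZVP//B3LYP-D3(BJ)/def2-SVP in the gas phase came out 1.0 kcal/mol too low, which counts as a hit.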